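`[CH:1]#[CH:9].C1CC(O[BH:3]OC2CCC2)C1`

The bonds to be made are C1-B3 and C9-H3, and the bond to be broken is B3-H3, in `[CH:1]#[CH:9].C1CC(O[BH:3]OC2CCC2)C1>>C1CC(O[B:3](OC2CCC2)[CH:1]=[CH2:9])C1`. The step drawn here, read from left to right, is a hydroboration of an alkyne by a free monomeric borane, boron and hydrogen adding to one side over four centres. The alkyne is ethyne, `[CH:1]#[CH:9]`: C1 and C9 are joined by a triple bond, and each of the two carbons bears one hydrogen. The borane is `[BH:3](OC1CCC1)OC1CCC1`, in which B3 carries H3 and two oxygen atoms. Boron has three neighbours as drawn, and the molecule carries no formal charge on any atom. Each oxygen links boron to a cyclobutyl group, a saturated ring of four carbons bound through one ring carbon. The two ends of ethyne are alike as drawn, and the labels alone tell C1, the carbon that takes boron, from C9, the carbon that takes H3. In the product `[CH2:9]=[CH:1][B:3](OC1CCC1)OC1CCC1`, C1 bears boron and one hydrogen, C9 bears two hydrogens, and C1-C9 is drawn as a double bond. Barriers from the separated molecules, in electronic energy, in the gas phase, on geometries optimised at B3LYP-D3(BJ)/def2-SVP. This step's barrier reads 38.1 kcal/mol at B3LYP/def2-SVP and 31.5 kcal/mol at B3LYP-D3(BJ)/def2-SVP, a move by -6.6 kcal/mol. In its class the 126 steps computed alike have a median move of -6.3 kcal/mol; eight of ten are found in the span from -8.4 kcal/mol to -5.3 kcal/mol: this step lies inside that span. For a next step computed alike expect the barrier at B3LYP-D3(BJ)/def2-SVP within 2.1 kcal/mol of its barrier at B3LYP/def2-SVP plus the class's median: among the steps counted the allowance covered eight of ten or more. Taken as it is, this step's barrier at B3LYP/def2-SVP misses the one at B3LYP-D3(BJ)/def2-SVP by 6.6 kcal/mol; the sum with the median is 31.8 kcal/mol, 0.3 kcal/mol the distance left: within the allowance. This step is one of the 126 steps counted.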